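What exactly changes in this molecule on its way to a carbene, and which atoms take part?

Let us start with what sits around the reacting atoms in the drawing, `CCOC(=O)C[C@:6]1([F:2])[N:3]=[N:4]1>>CCOC(=O)C[C:6][F:2].[N:3]#[N:4]`: C6 carries a fluorine, F2, and a methylene group, and that methylene group is attached to the carbonyl carbon of an ethyl ester. The step drawn here, read from left to right, is a loss of dinitrogen from a diazirine to a carbene.

On the left stands one molecule, `CCOC(=O)C[C:6]1([F:2])[N:3]=[N:4]1`. Its three-membered ring is made of C6, N3 and N4, with a double bond drawn between the two nitrogens. Neither nitrogen carries a substituent outside the ring. C6 has four neighbours, and none of them is a hydrogen.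

On the right stand two molecules. One is `CCOC(=O)C[C:6][F:2]`, the carbene, in which C6 has two neighbours, F2 and the methylene carbon. The other is `[N:3]#[N:4]`, dinitrogen, made of N3 and N4 alone.

Two bonds break, C6-N3 and C6-N4, and both of them end at C6. The ring is gone on the right. N3-N4 rises to a triple bond. No new bond joins two atoms that were apart on the left.

Only the level of the energy changes: the geometries are those of B3LYP-D3(BJ)/def2-SVP; the energies are electronic, in the gas phase; by reaction energy is meant the difference between the separate, relaxed molecules of the two sides. At B3LYP/def2-SVP this step's reaction energy is 11.4 kcal/mol; at B3LYP-D3(BJ)/def2-SVP it is 14.0 kcal/mol, a shift of +2.6 kcal/mol. For this class (107 counted steps), the shift has a median of +3.3 kcal/mol, eight of ten from +2.5 kcal/mol to +4.5 kcal/mol; this step is among those counted and lies inside that span. Given a further step of the class, the reaction energy at B3LYP-D3(BJ)/def2-SVP is estimated as the one at B3LYP/def2-SVP plus 3.3 kcal/mol, give or take 1.2 kcal/mol, as far as that span reaches from the median; the margin is on the shift between the two levels alone, not on how accurate either level is. This step by the rule: 11.4 kcal/mol plus 3.3 kcal/mol comes to 14.7 kcal/mol, where B3LYP-D3(BJ)/def2-SVP gives 14.0 kcal/mol; the difference, 0.7 kcal/mol, is inside the margin. B3LYP-D3(BJ)/def2-SVP puts this step's reaction energy too high: on the same geometries ωB97M-V/def2-TZVP gives +7.3 kcal/mol.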